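We begin at the reactant end of the path, with every bond as drawn on the left of this scheme: `C[C:2]#[N+][CH-:7]/[C:8](C)=[C:3](/C=O)[CH3:5]>>C/[CH:2]=N/[CH:7]=[C:8](/C)[C:3](C=O)=[CH2:5]`

The step drawn here, read from left to right, is a [1,6] shift of hydrogen from a methyl group, cis to the dipole on the far carbon of the vinyl group, to the nitrile carbon of a C-vinyl nitrile ylide, giving a 2-azatriene.

On the left, C2 carries a methyl group and is joined by a triple bond to a positively charged nitrogen. That nitrogen is bonded to C7, a carbon with one hydrogen and a formal negative charge. C7 is joined by a single bond to C8, which bears a methyl group and a double bond to C3. C3 carries a formyl group and also C5, the methyl carbon that holds H5. Counting along the chain from C5 gives C3, C8, C7, the nitrogen and C2.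

On the right, the former H5 stands on C2, which is double-bonded to the nitrogen, and C5 is a methylene end. The positive charge on the nitrogen and the negative charge on C7 have no counterpart in this structure, where every atom is drawn neutral. The methyl groups on C2 and C8 and the formyl group on C3 appear on both sides.

The drawing asks for one bond to break and one to form: H5-C5 breaks and H5-C2 forms. The chain between the two carbons is redrawn in the same step: C5-C3 rises to a double bond, C3-C8 drops to a single bond, and C8-C7 rises to a double bond.

For the numbers that come, unless something else is named, an energy here is an electronic energy at B3LYP-D3(BJ)/def2-SVP in the gas phase and a barrier is counted from the minimum at the reactant end of the path. In the same way, by bond order is meant the Wiberg bond order in the IAO basis, by charge the IAO charge.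

Where does H5 stand between C5 and C2 near the opening of the stretch?

1% of the way along the stretch of the path in which the bonds change, the electronic energy at B3LYP-D3(BJ)/def2-SVP in the gas phase lies 4.9 kcal/mol above the minimum at the reactant end of the path; H5-C2 measures 2.05 Å (bond order 0.05), H5-C5 measures 1.11 Å (0.90).

How high is the barrier to moving H5 from C5 to C2?

The calculation gives a barrier of 10.6 kcal/mol in electronic energy above the minimum at the reactant end of the path at B3LYP-D3(BJ)/def2-SVP in the gas phase. Beside it stands a barrier of 12.6 kcal/mol in electronic energy above the minimum at the reactant end of the path at ωB97M-V/def2-TZVP//B3LYP-D3(BJ)/def2-SVP in the gas phase.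

Where on the path does the transition state lie?

50% of the stretch of the path in which the bonds change lies before the transition state. Judged by how far the bond changes have come at the transition state, 43% on average (under 40% early, over 60% late), the transition state is central; the per cent of the stretch says where it lies on the way, which is another measure. The path has a single stage.

What do H5-C2 and H5-C5 look like further along the stretch?

76% of the way along the stretch of the path in which the bonds change, the electronic energy at B3LYP-D3(BJ)/def2-SVP in the gas phase lies 1.4 kcal/mol above the minimum at the reactant end of the path; H5-C2 measures 1.12 Å (bond order 0.81), H5-C5 measures 1.78 Å (0.10).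

The point at 76% of that stretch is not the path's end: its energy stands 14.6 kcal/mol above the minimum at the product end of the path. The calculation finds a reaction energy of -13.2 kcal/mol in electronic energy between the minima at the two ends of the path at B3LYP-D3(BJ)/def2-SVP in the gas phase. B3LYP-D3(BJ)/def2-SVP puts this step's reaction energy too high: on the same geometries ωB97M-V/def2-TZVP gives -21.4 kcal/mol.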